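`C[C:4]1(C)[O:3][CH:8]=[C:9]1Cl>>C[C:4](C)=[C:9](Cl)[CH:8]=[O:3]`

`COC(=O)c1ccc([C:9]2=[CH:8][O:3][C:4]2(C)C)cc1>>COC(=O)c1ccc([C:9]([CH:8]=[O:3])=[C:4](C)C)cc1`

One class holds both reactions shown: taken from left to right as drawn, either one is a four-electron ring opening of a 2H-oxete.

The one change from structure to structure is the group on C9: the chloro member has a chlorine atom there, and the 4-(methoxycarbonyl)phenyl member has a benzene ring with an ester group at its para position. On the left-hand side of each reaction stands a four-membered ring of one oxygen and three carbons. Its oxygen, O3, is bonded to C4, which carries two methyl groups, and to C8, which carries a hydrogen; C8 is double-bonded to C9, and C9 is bonded to C4. On the right-hand side of each reaction stands an open-chain aldehyde that also carries a carbon-carbon double bond. The changes are the same in both members. O3-C4 breaks, and the four-membered ring is gone. O3-C8 rises to a double bond, which makes C8 the aldehyde carbon. C9-C4 rises to a double bond, and C8-C9 drops to a single bond. C9 is one of the atoms whose bonds change, and the changed group stands on it on both sides. The chlorine atom is bonded directly to C9. The benzene ring is bonded to C9 through one ring carbon, and its ester group sits further off, on that ring.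

Lower means more negative or less positive, and a lower member is named only where the two differ by more than 1.0 kcal/mol; the level B3LYP-D3(BJ)/def2-SVP and the gas phase are common to the four reaction energies; neither kind of energy has structures of its own: structures and harmonic frequencies are those of B3LYP-D3(BJ)/def2-SVP; a reaction energy is, for both members, the difference between the reactant and the product, each at its lowest located minimum, left-hand side subtracted from right-hand side; a molecule's zero-point-corrected energy takes in, beside the electronic energy, the energy that its harmonic vibrations keep at absolute zero.

The reaction energies in electronic energy are -27.1 kcal/mol (the chloro member) and -18.2 kcal/mol (the 4-(methoxycarbonyl)phenyl member); the chloro member's reaction energy is the lower of the two, by 8.9 kcal/mol.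

In the zero-point-corrected energy the reaction energy of the chloro member is -28.1 kcal/mol and that of the 4-(methoxycarbonyl)phenyl member -19.0 kcal/mol: a difference of 9.1 kcal/mol, and the chloro member lies lower.

The 4-(methoxycarbonyl)phenyl member's reaction energy less the chloro member's equals the energy of an exchange on paper, in which the 4-(methoxycarbonyl)phenyl member's reaction runs forwards and the chloro member's backwards.

On going from electronic energy to the zero-point-corrected energy the reaction energy of the chloro member shifts by -1.0 kcal/mol, the one of the 4-(methoxycarbonyl)phenyl member by -0.8 kcal/mol: the difference goes from +8.9 kcal/mol to +9.1 kcal/mol, a change of 0.2 kcal/mol.

From 263 reactions of this class 367 pairs were formed and counted: the median shift of a reaction energy is 0.5 kcal/mol in size, the median change of a difference 0.1 kcal/mol; eight in ten differences change by 0.3 kcal/mol or less; 302 pairs can be ranked in electronic energy, and in the zero-point-corrected energy the ranking is unchanged in 297, reversed in none and lost, as too close, in 5; the pairs counted for the class include this pair.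

For a pair of the class that was not counted, the difference in the zero-point-corrected energy can be put equal to the one in electronic energy, a rule that is off by 0.3 kcal/mol or less eight times out of ten; the lower member stays the lower in 297 of 302 pairs that can be ranked; single reaction energies are shifted at least twice as much, 0.5 kcal/mol against 0.1 kcal/mol in the median; the counts compare one setting with the other and give no verdict on the harmonic treatment.

Held against that rule, this pair's difference changes by 0.2 kcal/mol, within the rule's 0.3 kcal/mol; and the chloro member keeps the lower reaction energy from electronic energy to the zero-point-corrected energy.

How often such an estimate holds was counted on some computed cases of the class; for further cases it may hold less often.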